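Student: Which way round does the alkyne add to this trifluoroacetyl compound, and how do the two orientations compare?

Tutor: Let us begin with what is drawn, `C[N+:1](=[CH2:5])[N-:2]C(=O)C(F)(F)F` and `COC(=O)C[C:3]#[CH:7]`. In the first molecule, N1 carries a methyl group and the positive charge, and it is double-bonded to the bare methylene C5. Next to it stands N2, which carries the negative charge and bears the trifluoroacetyl group. So the two ends that can take up new bonds are C5 and N2. In the second molecule, the triple bond joins C3 and C7. C7 carries only its hydrogen, while C3 carries a methylene that links it to the methyl ester group.

Each end of the first molecule has to find one alkyne carbon, and that can happen in two ways. The substituted carbon at carbon path is `C[N+:1](=[CH2:5])[N-:2]C(=O)C(F)(F)F.COC(=O)C[C:3]#[CH:7]>>COC(=O)C[C:3]1=[CH:7][N:2](C(=O)C(F)(F)F)[N:1](C)[CH2:5]1`, in which C5-C3 forms and N2-C7 forms. The substituted carbon at nitrogen path is `C[N+:1](=[CH2:5])[N-:2]C(=O)C(F)(F)F.COC(=O)C[C:3]#[CH:7]>>COC(=O)C[C:3]1=[CH:7][CH2:5][N:1](C)[N:2]1C(=O)C(F)(F)F`, in which C5-C7 forms and N2-C3 forms. On both paths C5-N1 drops to a single bond and C3-C7 drops to a double bond. Each product as drawn holds a five-membered ring with a double bond in it.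

Now, what might one foresee from the drawings alone? The forecaster reasoned that the open methylene C5 would be the more accessible end and that the acyl group would stand in the way at N2. It thought that the substituted carbon at carbon path would set the substituted C3 against C5 and the slim C7 against N2. The forecaster argued that C3 with its side chain would have to approach N2 past the trifluoroacetyl group on the other path. It judged that this penalty would outweigh the match of C7 with C5. The forecaster expected that the substituted carbon at carbon path would have the lower barrier, and it guessed the size of the gap.

Energies are given in electronic energy at ωB97M-V/def2-TZVP//B3LYP-D3(BJ)/def2-SVP in the gas phase and a barrier is counted from the separated molecules, unless something else is named. The blind forecast that the substituted carbon at carbon path would have the lower barrier does not hold: the barrier in electronic energy above the separated molecules at ωB97M-V/def2-TZVP//B3LYP-D3(BJ)/def2-SVP in the gas phase on the substituted carbon at nitrogen path, 8.7 kcal/mol, is lower than that on the substituted carbon at carbon path, 10.3 kcal/mol. On the size of the gap, the blind forecast of 2.0 kcal/mol for the gap by which the substituted carbon at carbon path would lie below the other, both barriers taken in electronic energy above the separated molecules at ωB97M-V/def2-TZVP//B3LYP-D3(BJ)/def2-SVP in the gas phase, came out 3.6 kcal/mol too large.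

In the calculation, the substituted carbon at nitrogen path is favoured over the substituted carbon at carbon path, of the paths computed. As a gap between the two, the barrier in electronic energy above the separated molecules at ωB97M-V/def2-TZVP//B3LYP-D3(BJ)/def2-SVP in the gas phase of the substituted carbon at nitrogen path lies 1.6 kcal/mol below that of the substituted carbon at carbon path.

Now let us look inside the transition states themselves. The bond orders are of Wiberg's kind, in the IAO basis and the charges are IAO charges, at B3LYP-D3(BJ)/def2-SVP. With that in hand, the transition state is early in both paths. The two paths are about the same in the mean share of their change in bond order that the two forming bonds have made and the charge on C5, all at the transition state.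

The paths part in the balance of the bonds being made, and here the synchronicity at the transition state of the substituted carbon at carbon path, 0.85, is larger than that at the transition state of the substituted carbon at nitrogen path, 0.65. Looking at the two new bonds of the second orientation, at the transition state of the substituted carbon at nitrogen path, C5-C7 is further along than N2-C3.

Next come the atoms at those new bonds. At N2, the charge on N2 at the transition state of the substituted carbon at carbon path, -0.30 e, is more positive than that at the transition state of the substituted carbon at nitrogen path, -0.34 e. The alkyne carbons of the substituted carbon at carbon path show C3 with a charge of -0.09 e at the transition state of the substituted carbon at carbon path and C7 with a charge of -0.15 e. Those of the substituted carbon at nitrogen path show C7 with a charge of -0.24 e at the transition state of the substituted carbon at nitrogen path and C3 with a charge of 0.05 e.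

And the two ring products? The reaction energy in electronic energy between the separate, relaxed molecules of the two sides at ωB97M-V/def2-TZVP//B3LYP-D3(BJ)/def2-SVP in the gas phase on the substituted carbon at carbon path, -60.7 kcal/mol, is higher than that on the substituted carbon at nitrogen path, -62.2 kcal/mol. Finally, the barrier in electronic energy above the separated molecules at B3LYP-D3(BJ)/def2-SVP in the gas phase on the substituted carbon at nitrogen path, 0.7 kcal/mol, is lower than that on the substituted carbon at carbon path, 3.7 kcal/mol.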